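`C1CC1[C:4]#[N+:8][O-:9].COC[C:2]#[CH:5]>>COC[c:2]1[o:9][n:8][c:4](C2CC2)[cH:5]1`

`C1CC1[C:4]#[N+:8][O-:9].C[C:2]#[CH:5]>>C[c:2]1[o:9][n:8][c:4](C2CC2)[cH:5]1`

The two reactions drawn here belong to one class: read from left to right, each is a 1,3-dipolar cycloaddition of a nitrile oxide to an alkyne.

Both the methoxymethyl member and the methyl member start from the same nitrile oxide, in which a cyclopropyl ring stands on C4, C4 is triple-bonded to the positively charged N8, and N8 carries the negatively charged O9. The partner in each reaction is a terminal alkyne, with the hydrogen on C5 and the varied group on C2. In both reactions two new bonds form, C4-C5 and O9-C2, and these close a five-membered ring of C2, C5, C4, N8 and O9. No bond breaks as drawn: the triple bonds C4-N8 and C5-C2 each drop to a double bond in that ring. The one change between the reactions lies in the group on C2, an atom that gains a bond. The methoxymethyl member carries a methylene group there, with a methoxy oxygen on that methylene, two bonds from C2; the methyl member carries a methyl group. Each product is an isoxazole with the cyclopropyl ring on C4, the hydrogen on C5 and the member's own group on C2.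

Both kinds of energy are asked on one set of geometries, optimised at B3LYP-D3(BJ)/def2-SVP, with the harmonic frequencies from there; a gap is called only where it is larger than 1.0 kcal/mol; every barrier below is computed at B3LYP-D3(BJ)/def2-SVP in the gas phase; both members' barriers are counted from the separated molecules; a free energy here means 298.15 K and an ideal gas at 1 atm for every molecule; at the saddle point the two molecules move as one: of two molecules' translation and rotation only one molecule's is left, and the free energy counts that loss where the electronic energy does not.

In electronic energy, the methoxymethyl member has a barrier of 8.1 kcal/mol and the methyl member one of 10.1 kcal/mol: the methoxymethyl member has the lower one, by 2.0 kcal/mol.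

In free energy one finds a barrier of 20.5 kcal/mol for the methoxymethyl member and of 21.6 kcal/mol for the methyl member: the two lie 1.1 kcal/mol apart, and the methoxymethyl member has the lower barrier.

The methoxymethyl member's barrier moves by +12.4 kcal/mol from electronic energy to free energy, the methyl member's by +11.5 kcal/mol; taken as the methyl member's barrier less the methoxymethyl member's, the gap is +2.0 kcal/mol in electronic energy and +1.1 kcal/mol in free energy, a move of 0.9 kcal/mol.

Among 101 counted pairs that 82 reactions of the class form, the same change of the kind of energy moves a barrier by 12.2 kcal/mol in the median and a pair's gap by 0.7 kcal/mol, sizes without sign; eight of ten gaps move by 1.2 kcal/mol or less; counted over the 51 pairs whose gap is called in electronic energy: the same order in free energy in 39, the other order in none, too close to call in 12; this pair is among those counted.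

Where a further pair of the class comes in, carry the gap over from electronic energy to free energy unchanged and allow 1.2 kcal/mol, which covers eight cases of ten; against a gap's 0.7 kcal/mol, a barrier's own median move is 12.2 kcal/mol: twice as much or more; none of these numbers says how accurate the harmonic treatment is.

Worked on this pair: a move of 0.9 kcal/mol, within the 1.2 kcal/mol that eight of ten keep; the methoxymethyl member has the lower barrier in electronic energy and in free energy alike: the order holds.

How often such an estimate holds was counted on some computed cases of the class; for further cases it may hold less often.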